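In `C[CH:8]=[N+:2]=[N-:6].CC[C:4]#[CH:1]>>CC[C:4]1=[CH:1][N:6]=[N:2][C@H:8]1C` two bonds have to be made: C8-C4 and N6-C1. On the drawing, C8-N2 drops to a single bond. C4-C1 is a triple bond in `[CH:1]#[C:4]CC` and a double bond in the product. C8 carries the methyl group and C4 the ethyl group, while N6 is the end nitrogen of `C[CH:8]=[N+:2]=[N-:6]` and C1 is the alkyne carbon with the hydrogen on it. The product is a ring of five atoms: C4, C1, N6, N2 and C8. The step drawn here, read from left to right, is a 1,3-dipolar cycloaddition of a diazo compound to an alkyne.

The saddle point and the minima on both sides were optimised at B3LYP-D3(BJ)/def2-SVP, in the gas phase, and at the saddle point the reacting atoms form a ring of five atoms. As someone who plans a synthesis around a number like this, I want to ask two things. How high is the barrier to this step? And how far does that number differ from level to level, on these same structures?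

Unless something else is named, barriers are counted from the separated molecules and given in electronic energy, in the gas phase, at B3LYP-D3(BJ)/def2-SVP. The starting value is the geometry's own: the calculation gives a barrier of 12.9 kcal/mol at B3LYP-D3(BJ)/def2-SVP in the gas phase, in electronic energy, above the separated molecules. The first of the single points on those geometries comes out as a barrier of 19.0 kcal/mol at B3LYP/def2-SVP//B3LYP-D3(BJ)/def2-SVP in the gas phase, in electronic energy, above the separated molecules. The next two levels share a name and differ in basis set. One of them yields a barrier of 15.6 kcal/mol at M06-2X/6-311+G(d,p)//B3LYP-D3(BJ)/def2-SVP in the gas phase, in electronic energy, above the separated molecules. Its partner yields a barrier of 17.5 kcal/mol at M06-2X/def2-TZVP//B3LYP-D3(BJ)/def2-SVP in the gas phase, in electronic energy, above the separated molecules. The final pair also shares a name. Its first member has a barrier of 12.2 kcal/mol at PBE0-D3(BJ)/def2-SVP//B3LYP-D3(BJ)/def2-SVP in the gas phase, in electronic energy, above the separated molecules. Its second member has a barrier of 13.7 kcal/mol at PBE0-D3(BJ)/def2-TZVP//B3LYP-D3(BJ)/def2-SVP in the gas phase, in electronic energy, above the separated molecules.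

Now the whole step, from the two starting molecules to the closed ring: what energy goes with it? The geometry's own level has a reaction energy of -55.7 kcal/mol at B3LYP-D3(BJ)/def2-SVP in the gas phase, in electronic energy, between the separate, relaxed molecules of the two sides. The first single point has a reaction energy of -49.5 kcal/mol at B3LYP/def2-SVP//B3LYP-D3(BJ)/def2-SVP in the gas phase, in electronic energy, between the separate, relaxed molecules of the two sides. The next pair has a reaction energy of -56.1 kcal/mol at M06-2X/6-311+G(d,p)//B3LYP-D3(BJ)/def2-SVP in the gas phase, in electronic energy, between the separate, relaxed molecules of the two sides and a reaction energy of -53.6 kcal/mol at M06-2X/def2-TZVP//B3LYP-D3(BJ)/def2-SVP in the gas phase, in electronic energy, between the separate, relaxed molecules of the two sides. The final pair has a reaction energy of -64.4 kcal/mol at PBE0-D3(BJ)/def2-SVP//B3LYP-D3(BJ)/def2-SVP in the gas phase, in electronic energy, between the separate, relaxed molecules of the two sides and a reaction energy of -61.3 kcal/mol at PBE0-D3(BJ)/def2-TZVP//B3LYP-D3(BJ)/def2-SVP in the gas phase, in electronic energy, between the separate, relaxed molecules of the two sides.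

Back to the barrier, with each of these levels set against the geometry's own, in the same order. To begin with, from B3LYP-D3(BJ)/def2-SVP to B3LYP/def2-SVP//B3LYP-D3(BJ)/def2-SVP the barrier, counted from the separated molecules, rises by 6.1 kcal/mol; both barriers are in electronic energy in the gas phase. Taking the next level, from B3LYP-D3(BJ)/def2-SVP to M06-2X/6-311+G(d,p)//B3LYP-D3(BJ)/def2-SVP the barrier, counted from the separated molecules, rises by 2.7 kcal/mol; both barriers are in electronic energy in the gas phase. For its partner, from B3LYP-D3(BJ)/def2-SVP to M06-2X/def2-TZVP//B3LYP-D3(BJ)/def2-SVP the barrier, counted from the separated molecules, rises by 4.6 kcal/mol; both barriers are in electronic energy in the gas phase. In the final pair, from B3LYP-D3(BJ)/def2-SVP to PBE0-D3(BJ)/def2-SVP//B3LYP-D3(BJ)/def2-SVP the barrier, counted from the separated molecules, moves by 0.7 kcal/mol: the two values count as about the same; both barriers are in electronic energy in the gas phase. And for the remaining level, from B3LYP-D3(BJ)/def2-SVP to PBE0-D3(BJ)/def2-TZVP//B3LYP-D3(BJ)/def2-SVP the barrier, counted from the separated molecules, moves by 0.8 kcal/mol: the two values count as about the same; both barriers are in electronic energy in the gas phase.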